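Bonds to make and break, by atom label, in this step: `[NH:7]=[CH2:6].NN[NH:1][C:2](N)=O>>NN[NH:1][CH2:6][NH:7][C:2](N)=O`. The steps of one class all share one pattern of changing bonds between the same elements; in this step two carbon-nitrogen bonds form, a carbon-nitrogen bond breaks and a carbon-nitrogen double bond becomes a single bond; the members are steps that start from two molecules, taken from a public data set and computed anew. Of a structure only the changing bonds, and which of them have an atom in common, decide on membership; 10 non-hydrogen atoms is the largest member's size. In the same step N1-C2 breaks, N7-C2 forms, C6-N1 forms, and C6-N7 drops to a single bond. One molecule is an imine with nothing on it but hydrogens: C6 bears two of them, N7 bears one, and the two atoms share a double bond. The other molecule is a chain of three nitrogens that ends in a carbonyl carbon. Counting from the free end, there is an amino nitrogen, then a nitrogen with one hydrogen, then N1, which also bears one hydrogen and is bonded to C2. C2 has three neighbours: N1, the carbonyl oxygen and a second amino group. Neither molecule carries a formal charge. At the saddle point N1, C2, N7 and C6 make up a ring of four atoms. New in the product is the link through C6, which bears two hydrogens, N1 and N7. N1 now bears its hydrogen, the nitrogen chain and C6, while N7 bears its hydrogen, C6 and C2. C2 has N7 as its neighbour in place of N1. The two barriers told here count from the separated molecules; in this class two molecules meet at the saddle point; all at B3LYP-D3(BJ)/def2-SVP, geometries and harmonic frequencies too, as ideal gases at 298.15 K and 1 atm each. To the electronic barrier are added the changes in zero-point energy and thermal enthalpy and the entropy term, which is minus the temperature times the change in entropy. This step's barrier goes from 37.0 kcal/mol in electronic energy to 50.8 kcal/mol in free energy: by +13.8 kcal/mol. By itself the entropy term is +13.1 kcal/mol: two molecules that moved freely are one unit at the saddle point, and that motion is now vibration. In the 102 steps counted for this class the median correction is +13.9 kcal/mol, four in five from +12.0 kcal/mol to +15.1 kcal/mol; this step's correction lies inside that range. On a further step of the class add 13.9 kcal/mol to the electronic barrier and keep a margin of 1.9 kcal/mol: that held in at least four of five counted steps. Here: 50.9 kcal/mol by the sum, 50.8 kcal/mol by the calculation: 0.1 kcal/mol apart, inside the margin.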